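Student: How do these two molecules close a five-membered ring?

Tutor: Let us begin with the drawing: `[CH:1]#[N+:7][NH-:5].Cc1ccc(S(=O)(=O)[C:4]#[N:2])cc1>>Cc1ccc(S(=O)(=O)[c:4]2[nH:5][n:7][cH:1][n:2]2)cc1`. Partner A is `[CH:1]#[N+:7][NH-:5]`, which bears C1, N5 and N7, and partner B is `Cc1ccc(S(=O)(=O)[C:4]#[N:2])cc1`, which bears N2 and C4. Look at what surrounds the reacting atoms. On partner B, C4 carries a sulfonyl group, and that sulfur holds a benzene ring bearing a methyl group. N2 has no substituent, only its triple bond to C4. On partner A, C1 bears one hydrogen and is triply bonded to N7, which has a formal positive charge, while N5 next to it has one hydrogen and a formal negative charge.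

As drawn, from left to right, this step is a 1,3-dipolar cycloaddition of a nitrile imine to a nitrile.

Two bonds form, C1-N2 and N5-C4, and the atoms C1, N2, C4, N5 and N7 end up in one ring that keeps the sulfonyl group on C4. That leaves several open questions. Do these two bonds arise in one passage over a single saddle, or through an intermediate? Which partner gives electrons? How far has each bond come at the transition state? How high is the barrier, and where does the step end?

Taking these in turn, the path has a single stage. For the rest, by bond order is meant the Wiberg bond order in the IAO basis, by charge the IAO charge, at B3LYP-D3(BJ)/def2-SVP. Frontier orbitals offer one view of the electron question: the gap from the HOMO of partner A to the LUMO of partner B at B3LYP-D3(BJ)/def2-SVP, 4.4 eV, is smaller than the gap from the HOMO of partner B to the LUMO of partner A at B3LYP-D3(BJ)/def2-SVP, 7.2 eV. Charges offer another. On partner A, C1 has a charge of -0.20 e on C1 at the reactant end of the path, and then a charge of -0.05 e on C1 at the transition state. On partner B, N2 has a charge of -0.15 e on N2 at the reactant end of the path, and then a charge of -0.25 e on N2 at the transition state.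

At the transition state the reacting atoms form a ring of five atoms. The optimised structure has 2.40 Å for C1-N2 and 2.08 Å for N5-C4. Bond by bond, C1-N2 has covered 15% of the way to its product bond order, and N5-C4 has covered 23% of the way to its product bond order. On average the two forming bonds stand at 19% of their change in bond order, and the transition state is early.

Now for the height of the climb; here the level is ωB97M-V/def2-TZVP//B3LYP-D3(BJ)/def2-SVP in the gas phase and the energies are given in electronic energy, unless something else is named; a barrier is counted from the complex of the two partners. The calculation gives an 8.4 kcal/mol barrier in electronic energy above the complex of the two partners at ωB97M-V/def2-TZVP//B3LYP-D3(BJ)/def2-SVP in the gas phase. The step ends with a reaction energy of -87.8 kcal/mol in electronic energy between the minima at the two ends of the path at ωB97M-V/def2-TZVP//B3LYP-D3(BJ)/def2-SVP in the gas phase.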